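Let us start with what is on the board: `C[S@@+:8]([CH2:3][CH:7]=[CH2:4])[CH-:2]C=O>>C[S:8][C@@H:2](C=O)[CH2:4][CH:7]=[CH2:3]`. Here C2 bears a formyl group and stays bonded to S8, while S8 carries a methyl group and the allyl chain C3, C7, C4. C2 is drawn with a formal negative charge and S8 with a formal positive one. The other member is `[CH2:4]=[CH:7][CH2:3][S@@+:8](C)[CH-:2]C(=O)N(C)C`, where a dimethylcarbamoyl group stands on C2 in place of the formyl group, and all else is drawn alike except for the opposite configuration at S8, which does not affect the comparison. In both, C4-C2 forms and C3-S8 breaks, while C7-C3 rises to a double bond and C4-C7 drops to a single bond. The change sits directly on C2, an atom that gains a bond in this step.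

What should a group on C2 do? From the structures, one would expect it to act through the negative charge on C2. The forecaster reasoned that this charge is spent on the new bond at the transition state. The forecaster argued that anything stabilizing the carbanion would lower the reactant more than the transition state and raise the barrier. A formyl group should delocalize that charge strongly and leave its reactant relatively deep in energy. The forecaster thought that the nitrogen lone pair of the dimethylcarbamoyl group would push into its own carbonyl and blunt that acceptance. The carbanion there should be less stabilized and more nucleophilic. The forecaster concluded that the dimethylcarbamoyl member would have the lower barrier, and it also guessed the size of the gap.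

For the energies, unless something else is named, barriers are counted from the reactant at its lowest located minimum and given in electronic energy, in the gas phase, at ωB97M-V/def2-TZVP//B3LYP-D3(BJ)/def2-SVP. Turning to the two barriers, the blind forecast that the dimethylcarbamoyl member would have the lower barrier holds: the barrier in electronic energy above the reactant at its lowest located minimum at ωB97M-V/def2-TZVP//B3LYP-D3(BJ)/def2-SVP in the gas phase for the formyl member, 19.1 kcal/mol, is higher than that for the dimethylcarbamoyl member, 14.1 kcal/mol. In the calculation, the barrier in electronic energy above the reactant at its lowest located minimum at ωB97M-V/def2-TZVP//B3LYP-D3(BJ)/def2-SVP in the gas phase of the formyl member lies 5.0 kcal/mol above that of the dimethylcarbamoyl member. On the size of that gap, the blind forecast of 3.0 kcal/mol for the gap by which the dimethylcarbamoyl member would lie below the other, both barriers taken in electronic energy above the reactant at its lowest located minimum at ωB97M-V/def2-TZVP//B3LYP-D3(BJ)/def2-SVP in the gas phase, came out 2.0 kcal/mol too small, which counts as a hit.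

Now we look at each member's transition state. The group stands on C2. The bond to ask about next is C4-C2, and then C3-S8. To say how far a bond has come, bond orders are Wiberg bond orders in the IAO basis, at B3LYP-D3(BJ)/def2-SVP. Set side by side, the two members are about the same in the mean share of their change in bond order that the two forming and breaking bonds have made, the share of its change in bond order that C4-C2 has made, the share of its change in bond order that C3-S8 has made and the synchronicity, all at the transition state. Within each member we can still ask how C4-C2 and C3-S8 stand against each other. In the optimised structures, at the transition state of the formyl member, C3-S8 is further along than C4-C2, and C3-S8 is further along than C4-C2 at the transition state of the dimethylcarbamoyl member. And where on the path do these saddle points stand? The transition state is early in both members.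

Now we follow the step to where it ends, at `C=CC[C@H](C=O)SC` on one side and `C=CC[C@H](SC)C(=O)N(C)C` on the other. Comparing those two ends, the reaction energy in electronic energy between the reactant and the product, each at its lowest located minimum at ωB97M-V/def2-TZVP//B3LYP-D3(BJ)/def2-SVP in the gas phase for the dimethylcarbamoyl member, -36.7 kcal/mol, is lower than that for the formyl member, -30.7 kcal/mol. Finally, one comparison stays for the board: the barrier in electronic energy above the reactant at its lowest located minimum at B3LYP-D3(BJ)/def2-SVP in the gas phase for the dimethylcarbamoyl member, 7.4 kcal/mol, is lower than that for the formyl member, 12.0 kcal/mol.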